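Two groups sit on the reacting atoms of `C[Si](C)(C)C/[C:9](=[N:5]\C)[N:6]=[N+:1]=[N-:7]`, and neither belongs to the azide chain. The carbon C9 carries a trimethylsilylmethyl group, joined through its methylene carbon, so the silicon atom stands one atom away from C9 and bears three methyl groups of its own. The imine nitrogen N5, double-bonded to C9, carries a single methyl group. The third neighbour of C9 is the azide, attached through N6 and continuing through N1 to the terminal N7. As drawn, N1 bears a formal positive charge and N7 a formal negative charge, and the molecule as a whole is neutral. The chain N5, C9, N6, N1, N7 has N5 and N7 as its ends, so a bond between these ends closes a ring. In the reaction, the new bond N5-N7 forms between the imine nitrogen and the terminal azide nitrogen. C9-N6 gains double-bond character, and N5-C9 and N6-N1 drop to single bonds. No bond breaks, and the silicon atom and its three methyl groups stand outside the bonds that change. Reactant and product are isomers. The product `C[n:5]1[n:7][n:1][n:6][c:9]1C[Si](C)(C)C` is a tetrazole, a five-membered ring of four nitrogen atoms and one carbon atom, and it is drawn with no formal charges. The methyl group stays on N5, now a ring nitrogen between C9 and N7. The trimethylsilylmethyl group stays on C9, the one ring carbon, which lies between N5 and N6. N6, N1 and N7 carry no substituent in the product. The methyl group on N5 and the trimethylsilylmethyl group on C9 therefore stand on adjacent ring atoms. For this reaction's class there is a card, counted over 34 reactions that we computed ourselves; as drawn, each is an azide-tetrazole ring closure, and each has a path that joins its two ends; all of them start from an N-methylimidoyl azide. The level is ωB97M-V/def2-TZVP//B3LYP-D3(BJ)/def2-SVP in the gas phase, the energies are electronic, and a barrier counts from the minimum at the reactant end of the path. From 13.6 kcal/mol to 14.0 kcal/mol run the middle eight tenths of the card's barriers; the median of all is 13.8 kcal/mol. Tried on its own members, each left out in turn, the median of the others misses the calculated barrier by 0.2 kcal/mol on the mean; 100% of these estimates lie within two kcal/mol. For this reaction the estimate, the median of the other members, is 13.8 kcal/mol. Its calculated barrier is 13.6 kcal/mol. Against the card's middle eight tenths this barrier lies at the span's lower edge. At 0.2 kcal/mol too high, the estimate's miss is about as large as the card's mean error of 0.2 kcal/mol. At the saddle point, N5-N7 measures 2.18 Å to 2.20 Å in eight of ten of the card's reactions, 2.19 Å by the card's estimate and 2.19 Å in the calculation. By how far its bonds have changed, this is an early transition state.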